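The groups at the reacting atoms can be read straight from the drawing: `FC(F)(F)c1ccc([N:8]=[N+:1]=[N-:9])cc1.CO/[CH:5]=[CH:6]/C>>CO[C@@H:5]1[N:8](c2ccc(C(F)(F)F)cc2)[N:1]=[N:9][C@H:6]1C`. The step drawn here, read from left to right, is a 1,3-dipolar cycloaddition of an azide to an alkene.

What does the azide carry? The molecule `[N-:9]=[N+:1]=[N:8]c1ccc(C(F)(F)F)cc1` is an aryl azide. Its chain of three nitrogens runs N8, N1, N9, with the positive formal charge on the middle atom N1 and the negative formal charge on the terminal atom N9. N8 is bonded to a benzene ring, and that ring bears a trifluoromethyl group at the carbon para to N8. N9 carries no substituent at all.

What does the alkene carry? In `C/[CH:6]=[CH:5]/OC` the double bond joins C5 and C6, and each of these two carbons has one hydrogen. C5 bears a methoxy group, bonded through its oxygen. C6 bears a methyl group. As drawn, the methoxy group and the methyl group stand trans across the double bond.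

Which atoms meet? N8, the nitrogen with the aryl group, meets C5, the carbon with the methoxy group, and N8-C5 forms. N9, the terminal nitrogen with no substituent, meets C6, the carbon with the methyl group, and N9-C6 forms. Two bonds form, and no bond breaks. The reacting atoms are N8, N1, N9, C5 and C6, and at the saddle point they form a ring of five atoms.

What becomes of the bonds already present? N8-N1 drops to a single bond. C5-C6 drops to a single bond. N9-N1 is drawn as a double bond on both sides of the arrow. The formal charges on N1 and N9 are absent from the drawn product.

What does the product carry? The product `CO[C@H:5]1[C@H:6](C)[N:9]=[N:1][N:8]1c1ccc(C(F)(F)F)cc1` has a ring of five atoms as drawn, three of them nitrogen and two of them carbon. C5 now holds the methoxy group and one hydrogen and is bonded to N8, which still bears the aryl group. C6 holds the methyl group and one hydrogen and is bonded to N9. C5 and C6 are joined by a single bond, and both are stereocentres as drawn.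

Energies are electronic, at B3LYP-D3(BJ)/def2-SVP in the gas phase, counted from the complex of the two partners; how far a bond has come means the share made of its change in Wiberg bond order between the path's two ends. 19.0 kcal/mol is the barrier, -23.1 kcal/mol the reaction energy. At the saddle point N8-C5 measures 2.31 Å (bond order 0.22) and N9-C6 measures 2.05 Å (bond order 0.41). There the two forming bonds have come 33% of their way on the mean; in its class, 434 steps computed alike, the median is 35% and eight of ten lie between 26% and 39%: this step lies inside that span. Cut in two at their median reaction energy, -21.0 kcal/mol, these steps part so: the more downhill half has its saddle points at a median of 34%, the other half at 37%: in this class the bonds have come less far at the saddle points of the more downhill steps; this step is of the more downhill half. Beside two other classes computed alike, from the most downhill on, each with its median reaction energy and the median of how far the bonds have come at its saddle points: 149 steps of the kind a 1,3-dipolar cycloaddition of a nitrile imine to an alkyne: -107.9 kcal/mol, 15%; this step's own class, 434 steps: -21.0 kcal/mol, 35%; 46 steps of the kind a 1,3-shift of a silyl group from nitrogen to oxygen: +9.2 kcal/mol, 51%. On a next step of this step's class allow for 9 points to either side of the class's median: eight of ten or more of its steps lie within that; less far the more downhill that next step is.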